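The question is which bonds change in `O(c1cc2C[C:2](Oc2cc1)CC)CCCOc1c(Cl)cc(cc1)C(F)(F)F.[CH:4](C(=O)OC)=[CH2:7]>>c1cc(OCCCOc2ccc(C(F)(F)F)cc2Cl)cc2c1O[C@:2]([CH2:7][CH:4]C(=O)OC)(C2)CC`, how long the forming bond is at the saddle point and how high the barrier is.

In the substrate `FC(c1cc(Cl)c(OCCCOc2ccc3O[C:2](Cc3c2)CC)cc1)(F)F`, C2 carries the ring oxygen, the ethyl group and the ring methylene. In the methyl acrylate `O(C([CH:4]=[CH2:7])=O)C`, C7 is the methylene end of the double bond, and C4 next to it carries the ester group. In kind, the step is an addition of a carbon radical to an alkene that bears an acceptor group. C2-C7 forms and C7-C4 becomes a single bond, which leaves the radical centre on C4 in the product `[CH2:7]([C@:2]1(Oc2c(C1)cc(OCCCOc1c(Cl)cc(C(F)(F)F)cc1)cc2)CC)[CH:4]C(OC)=O`.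

The forecaster reasoned that the ring oxygen on C2 would make the radical strongly nucleophilic. It expected polar charge transfer from the radical to the acrylate to lower the barrier. The groups around C2 should cost something, and the forecaster thought that attack at the open alkene end would keep that cost moderate. The forecaster argued that binding between the partners would be partly given up at the transition state, and that this would add to the barrier. The forecaster expected the step to release energy, and it pictured an early transition state with a long forming bond.

The double bond of the methyl acrylate appears in the calculation as C7-C4 at 1.33 Å at the path's start. The saddle point has C2-C7 measuring 2.28 Å at the saddle, beside C7-C4 measuring 1.36 Å in the transition state. The forecast of 2.30 Å for C2-C7 lay 0.02 Å too long. The product has C2-C7 at 1.55 Å at the path's end and C7-C4 at 1.48 Å at the path's product end.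

For the energies, barriers start from the complex of both partners, as gas-phase free energy (low modes treated after Grimme, 1 atm and 298 K). The structures and energies come from OrbMol v2, which is a neural network potential. This step has a barrier that comes to 4.8 kcal/mol. The blind guess of 8.0 kcal/mol for the barrier lay 3.2 kcal/mol too high. Next comes a -18.5 kcal/mol reaction energy between the path's two minima. A single conformer and arrangement of the partners was followed, and a lower one may exist. The potential was trained to match ωB97M-V in def2-TZVPD.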